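`FC(F)(F)[C:1]#[N+:9][O-:2].C1CC[C:4](=[S:6])C1`

A trifluoromethyl group sits on C1, which carries a triple bond to N9; N9 has a positive formal charge and bears O2, which has a negative one. In the other partner, C4 belongs to a five-membered carbocycle, has a methylene group on either side and holds a double bond to S6. As drawn, the reaction is `FC(F)(F)[C:1]#[N+:9][O-:2].C1CC[C:4](=[S:6])C1>>FC(F)(F)[C:1]1=[N:9][O:2][C:4]2(CCCC2)[S:6]1`. The step drawn here, read from left to right, is a 1,3-dipolar cycloaddition of a nitrile oxide to a thiocarbonyl group. C1-S6 forms and O2-C4 forms, and S6-C4 drops to a single bond while C1-N9 drops to a double bond. At the transition state the reacting atoms form a ring of five atoms.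

How high is the barrier of this step? Which kind of energy is quoted, and from which starting point is the climb counted? One and the same saddle point carries a number for each such choice. In what comes, energies are given in electronic energy at ωB97M-V/def2-TZVP//B3LYP-D3(BJ)/def2-SVP in the gas phase, unless something else is named, and a barrier is counted from the separated molecules. The calculation finds a barrier in electronic energy above the separated molecules at ωB97M-V/def2-TZVP//B3LYP-D3(BJ)/def2-SVP in the gas phase that comes to 4.9 kcal/mol.

The first move away from the bare electronic energy brings in the zero-point energy, and the step then has a barrier in electronic energy with zero-point energy above the separated molecules at ωB97M-V/def2-TZVP//B3LYP-D3(BJ)/def2-SVP in the gas phase that comes to 5.2 kcal/mol. The next kind of energy is enthalpy, with a barrier in enthalpy above the separated molecules at ωB97M-V/def2-TZVP//B3LYP-D3(BJ)/def2-SVP in the gas phase that comes to 5.0 kcal/mol. The free energy of activation is the free-energy difference between the transition state and the starting state, the quantity that enters the rate constant of transition-state theory. For this saddle point the computed value is a barrier in free energy (harmonic, 1 atm) above the separated molecules at ωB97M-V/def2-TZVP//B3LYP-D3(BJ)/def2-SVP in the gas phase that comes to 17.7 kcal/mol. Another treatment of the low modes yields a barrier in free energy (low modes after Grimme, 1 atm) above the separated molecules at ωB97M-V/def2-TZVP//B3LYP-D3(BJ)/def2-SVP in the gas phase that comes to 18.3 kcal/mol. The standard state is the next choice, and the harmonic treatment then yields a barrier in free energy (harmonic, 1 M) above the separated molecules at ωB97M-V/def2-TZVP//B3LYP-D3(BJ)/def2-SVP in the gas phase that comes to 15.8 kcal/mol. With both choices changed, the step has a barrier in free energy (low modes after Grimme, 1 M) above the separated molecules at ωB97M-V/def2-TZVP//B3LYP-D3(BJ)/def2-SVP in the gas phase that comes to 16.4 kcal/mol.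

Up to here every count began at the separated molecules. The two partners also form a complex at the reactant end of the path, and this minimum is a starting point of its own. From it the saddle point stands at a barrier in electronic energy above the complex of the two partners at ωB97M-V/def2-TZVP//B3LYP-D3(BJ)/def2-SVP in the gas phase that comes to 9.8 kcal/mol. The same starting point carries a barrier in enthalpy above the complex of the two partners at ωB97M-V/def2-TZVP//B3LYP-D3(BJ)/def2-SVP in the gas phase that comes to 8.7 kcal/mol. In free energy the complex gives a barrier in free energy (harmonic, 1 atm) above the complex of the two partners at ωB97M-V/def2-TZVP//B3LYP-D3(BJ)/def2-SVP in the gas phase that comes to 11.2 kcal/mol. How far apart do the two zeros lie? At the geometry level, counted from the complex of the two partners the barrier in electronic energy at B3LYP-D3(BJ)/def2-SVP in the gas phase is 7.8 kcal/mol higher than counted from the separated molecules. Keep basis-set superposition in mind: with a double-zeta basis, partners that sit close use each other's basis functions, so the complex and the saddle point both come out a few kcal/mol too low relative to the separated molecules.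

At the product end stands `FC(F)(F)[C:1]1=[N:9][O:2][C:4]2(CCCC2)[S:6]1`, whose new five-membered ring holds C1, N9, O2, C4 and S6, with C4 shared with the carbocycle. The step has a reaction energy of -46.2 kcal/mol in electronic energy between the minima at the two ends of the path at ωB97M-V/def2-TZVP//B3LYP-D3(BJ)/def2-SVP in the gas phase. It also has a reaction energy of -35.1 kcal/mol in electronic energy between the minima at the two ends of the path at B3LYP-D3(BJ)/def2-SVP in the gas phase.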